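Look at sulfur in the step as drawn: `C[C:5](C)([S@+:1](c1ccncc1)[CH2-:9])[CH3:4]>>c1cc([S:1][CH3:9])ccn1.C[C:5](C)=[CH2:4]`. S1 carries a positive formal charge and three groups. One is a pyridine ring, and it stays on S1 from left to right. One is a tert-butyl group, attached through its central carbon, C5. The third is a methylene carbon, C9, with a negative formal charge. And what sits next to C5? Three methyl carbons, of which C4 is the labelled one, and H4 is a hydrogen on C4. So you can trace a chain of atoms that runs C9, S1, C5, C4, H4.

Which bonds must change? Compare the two sides. H4-C9 forms. H4-C4 breaks, and C5-S1 breaks. C4-C5 rises to a double bond. The formal charges on S1 and C9 are gone on the right.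

As drawn, from left to right, this step is an alpha',beta elimination of a free sulfonium ylide over five centres, the ylide carbon taking the beta hydrogen, giving an alkene and a sulfide.

Where do the structures come from? The saddle point and the minima on both sides were optimised at B3LYP-D3(BJ)/def2-SVP, and every other level you meet here is a single point on those geometries. How high is the barrier at each level? What reaction energy goes with it? And what shift separates each level from the geometry's own?

What follows is electronic energy at B3LYP-D3(BJ)/def2-SVP in the gas phase, with each barrier counted from the reactant at its lowest located minimum, wherever nothing else is named. For the step in front of you, the calculation finds a barrier of 8.8 kcal/mol in electronic energy above the reactant at its lowest located minimum at B3LYP-D3(BJ)/def2-SVP in the gas phase. Compare the two ends of the path, and you have a -34.6 kcal/mol reaction energy in electronic energy between the separate, relaxed molecules of the two sides at B3LYP-D3(BJ)/def2-SVP in the gas phase.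

Now take the next level. What do you get on those same geometries? You get a barrier of 18.4 kcal/mol in electronic energy above the reactant at its lowest located minimum at M06-2X/def2-TZVP//B3LYP-D3(BJ)/def2-SVP in the gas phase. The two ends of the reaction give a -33.0 kcal/mol reaction energy in electronic energy between the separate, relaxed molecules of the two sides at M06-2X/def2-TZVP//B3LYP-D3(BJ)/def2-SVP in the gas phase. What shift is that against the geometry's own level? From B3LYP-D3(BJ)/def2-SVP to M06-2X/def2-TZVP//B3LYP-D3(BJ)/def2-SVP the barrier, counted from the reactant at its lowest located minimum, rises by 9.6 kcal/mol; both barriers are in electronic energy in the gas phase.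

One level remains. On the same geometries, the calculation shows a barrier of 18.2 kcal/mol in electronic energy above the reactant at its lowest located minimum at ωB97X-D/def2-TZVP//B3LYP-D3(BJ)/def2-SVP in the gas phase. For the two ends, you find a -32.9 kcal/mol reaction energy in electronic energy between the separate, relaxed molecules of the two sides at ωB97X-D/def2-TZVP//B3LYP-D3(BJ)/def2-SVP in the gas phase. And the shift against the geometry's own level? From B3LYP-D3(BJ)/def2-SVP to ωB97X-D/def2-TZVP//B3LYP-D3(BJ)/def2-SVP the barrier, counted from the reactant at its lowest located minimum, rises by 9.4 kcal/mol; both barriers are in electronic energy in the gas phase.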